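Five atoms make up the ring in which the bonds change, and the labelled reaction shows them: `CC[N+:5](=[CH2:2])[O-:7].FC(F)(F)[N:6]=[CH2:9]>>CC[N:5]1[CH2:2][N:6](C(F)(F)F)[CH2:9][O:7]1`. The step drawn here, read from left to right, is a 1,3-dipolar cycloaddition of a nitrone to an imine. Partner A is `[CH2:2]=[N+:5]([O-:7])CC`, which bears C2, N5 and O7, and partner B is `[CH2:9]=[N:6]C(F)(F)F`, which bears N6 and C9.

Partner A has an ethyl group on N5, which carries the positive formal charge, with the methylene end C2 on one side and the negatively charged O7 on the other. Partner B has a trifluoromethyl group on N6, and its other end is the methylene carbon C9. Reading across the two sides of the drawing, C2-N6 and O7-C9 are the two new bonds, closing a ring that holds both nitrogens. C2-N5 drops to a single bond, and N6-C9 drops to a single bond. What is open at this point? How long are the new bonds at the saddle point, how far has each come, which partner gives electrons, and how high is the barrier?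

The saddle point in the calculation is the exo one. Its new bonds span 2.21 Å for C2-N6 and 1.80 Å for O7-C9 at the transition state. The finished ring has C2-N6 measuring 1.48 Å at the product end of the path and O7-C9 measuring 1.42 Å.

Now for how far each bond has come, where by bond order is meant the Wiberg bond order in the IAO basis, by charge the IAO charge, at B3LYP-D3(BJ)/def2-SVP. C2-N6 has made 32% of its change in bond order at the transition state, and O7-C9 has made 54% of its change in bond order. The two forming bonds have made 43% of their change in bond order on average, with a synchronicity of 0.75 at the transition state. Among the bonds present in the starting molecules, the optimised structure has a bond order of 1.48 for C2-N5 at the transition state, along with a bond order of 1.38 for N6-C9 and a bond order of 1.12 for N5-O7.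

Where between the two ends of the path does that place the saddle point? The transition state is central, and the path has a single stage.

Which partner gives electrons as the ring builds? Partner A has given up 0.21 e of charge at the transition state, and partner B has taken up 0.21 e of charge at the transition state. The frontier orbitals point the same way: the gap from the HOMO of partner A to the LUMO of partner B at B3LYP-D3(BJ)/def2-SVP, 4.3 eV, is smaller than the gap from the HOMO of partner B to the LUMO of partner A at B3LYP-D3(BJ)/def2-SVP, 7.7 eV.

How high is the climb, and where does the step end? Energies are given in electronic energy with zero-point energy at ωB97M-V/def2-TZVP//B3LYP-D3(BJ)/def2-SVP in the gas phase, unless something else is named, and a barrier is counted from the separated molecules. The calculation gives a barrier of 5.7 kcal/mol in electronic energy with zero-point energy above the separated molecules at ωB97M-V/def2-TZVP//B3LYP-D3(BJ)/def2-SVP in the gas phase. The step closes with a reaction energy in electronic energy with zero-point energy between the separate, relaxed molecules of the two sides at ωB97M-V/def2-TZVP//B3LYP-D3(BJ)/def2-SVP in the gas phase that comes to -25.9 kcal/mol.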